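The question is how high the barrier of the step `C[SiH:4](C)[C@@H:3]1[CH:8]=[CH:1][CH:2]=[C:7]1Br>>C[SiH:4](C)[C@:7]1(Br)[CH:3]=[CH:8][CH:1]=[CH:2]1` lies, and in which kind of energy and from which zero that height is counted.

In the reactant the dimethylsilyl group sits on the ring carbon C3, which also carries a hydrogen, and the bromine sits on the neighbouring ring carbon C7. Both structures hold a five-membered ring. In the product C7 carries both the silicon and the bromine. Si4-C7 forms and Si4-C3 breaks. C3-C8 and C2-C1 rise to double bonds, while C7-C2 and C1-C8 drop to single bonds. The step drawn here, read from left to right, is a [1,5]-sigmatropic shift of a silyl group around a cyclopentadiene ring.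

The forecaster reasoned that silicon should bridge C3 and C7 easily because of its size and polarizability. It pictured a ring close to an anion that would hold a silicon cation at the saddle point. The forecaster thought that bromine on C7 should pull electron density and should not raise the barrier much. It expected some cost as silicon would approach the carbon bearing bromine. For the product the forecaster expected a cost from moving bromine off a vinylic carbon onto a saturated carbon. It also expected a cost from two groups on one ring carbon. It assumed that the diene conjugation would be equal in both isomers. The forecaster concluded that the product should lie above the reactant in energy.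

The level is ωB97M-V/def2-TZVP//B3LYP-D3(BJ)/def2-SVP in the gas phase and the energies are given in electronic energy, unless something else is named; a barrier is counted from the reactant at its lowest located minimum. The calculation gives a 16.1 kcal/mol barrier in electronic energy above the reactant at its lowest located minimum at ωB97M-V/def2-TZVP//B3LYP-D3(BJ)/def2-SVP in the gas phase. The blind forecast of 16.0 kcal/mol for the barrier in electronic energy above the reactant at its lowest located minimum at ωB97M-V/def2-TZVP//B3LYP-D3(BJ)/def2-SVP in the gas phase was 0.1 kcal/mol too low, which counts as a hit.

The first step on the ladder of energies is the zero-point term, and with it the step has a 15.8 kcal/mol barrier in electronic energy with zero-point energy above the reactant at its lowest located minimum at ωB97M-V/def2-TZVP//B3LYP-D3(BJ)/def2-SVP in the gas phase. Enthalpy comes next, with a 15.5 kcal/mol barrier in enthalpy above the reactant at its lowest located minimum at ωB97M-V/def2-TZVP//B3LYP-D3(BJ)/def2-SVP in the gas phase. The harmonic free energy then shows a 16.5 kcal/mol barrier in free energy (harmonic, 1 atm) above the reactant at its lowest located minimum at ωB97M-V/def2-TZVP//B3LYP-D3(BJ)/def2-SVP in the gas phase. The treatment of the low modes brings a 16.3 kcal/mol barrier in free energy (low modes after Grimme, 1 atm) above the reactant at its lowest located minimum at ωB97M-V/def2-TZVP//B3LYP-D3(BJ)/def2-SVP in the gas phase.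

The standard state is the reference pressure or concentration at which the free energy of a species is quoted, and for dissolved species it is a fixed concentration in place of a fixed pressure. On that footing the harmonic treatment yields a 16.5 kcal/mol barrier in free energy (harmonic, 1 M) above the reactant at its lowest located minimum at ωB97M-V/def2-TZVP//B3LYP-D3(BJ)/def2-SVP in the gas phase. The low-mode treatment on the same footing yields a 16.3 kcal/mol barrier in free energy (low modes after Grimme, 1 M) above the reactant at its lowest located minimum at ωB97M-V/def2-TZVP//B3LYP-D3(BJ)/def2-SVP in the gas phase.

The count can also begin at another starting point, and that one brings a 15.1 kcal/mol barrier in electronic energy above the minimum at the reactant end of the path at ωB97M-V/def2-TZVP//B3LYP-D3(BJ)/def2-SVP in the gas phase.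

Where the step leads is the last part of the answer. The step has a reaction energy of 2.1 kcal/mol in electronic energy between the separate, relaxed molecules of the two sides at ωB97M-V/def2-TZVP//B3LYP-D3(BJ)/def2-SVP in the gas phase. The blind forecast of 4.0 kcal/mol for the reaction energy in electronic energy between the separate, relaxed molecules of the two sides at ωB97M-V/def2-TZVP//B3LYP-D3(BJ)/def2-SVP in the gas phase was 1.9 kcal/mol too high, which counts as a hit. The path has a reaction energy of 1.0 kcal/mol in electronic energy between the minima at the two ends of the path at ωB97M-V/def2-TZVP//B3LYP-D3(BJ)/def2-SVP in the gas phase. The same path has a reaction energy of 1.3 kcal/mol in electronic energy between the minima at the two ends of the path at B3LYP-D3(BJ)/def2-SVP in the gas phase.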